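`FC(F)(F)[C:8]#[N+:6][O-:3].C/[CH:2]=[CH:7]/c1ccncc1`

The ring in which the bonds change has five atoms, C8, N6, O3, C7 and C2, and it closes in this reaction: `FC(F)(F)[C:8]#[N+:6][O-:3].C/[CH:2]=[CH:7]/c1ccncc1>>C[C@H:2]1[C:8](C(F)(F)F)=[N:6][O:3][C@@H:7]1c1ccncc1`. The step drawn here, read from left to right, is a 1,3-dipolar cycloaddition of a nitrile oxide to an alkene. C8 carries the trifluoromethyl group and is joined to N6, which bears O3; in the alkene, C2 carries a methyl group and C7 a pyridine ring. Two bonds form, C8-C2 and O3-C7. C2-C7 drops to a single bond, and C8-N6 is drawn triple on one side of the arrow and double on the other.

How high is the barrier of this one saddle point? What does that word stand for once the kind of energy changes, and how far does the number move each time? What follows is electronic energy at ωB97M-V/def2-TZVP on geometries from B3LYP-D3(BJ)/def2-SVP in the gas phase, with each barrier counted from the separated molecules, wherever nothing else is named. The step has a barrier of 11.0 kcal/mol in electronic energy above the separated molecules at ωB97M-V/def2-TZVP//B3LYP-D3(BJ)/def2-SVP in the gas phase.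

Next comes a barrier of 11.7 kcal/mol in electronic energy with zero-point energy above the separated molecules at ωB97M-V/def2-TZVP//B3LYP-D3(BJ)/def2-SVP in the gas phase. Going from electronic energy to electronic energy with zero-point energy at B3LYP-D3(BJ)/def2-SVP in the gas phase moves the barrier, counted from the separated molecules, by 0.7 kcal/mol: the two values count as about the same.

The enthalpy of activation is the difference in enthalpy between the transition state and the separated reactants. The step shows a barrier of 11.3 kcal/mol in enthalpy above the separated molecules at ωB97M-V/def2-TZVP//B3LYP-D3(BJ)/def2-SVP in the gas phase. Going from electronic energy to enthalpy at B3LYP-D3(BJ)/def2-SVP in the gas phase moves the barrier, counted from the separated molecules, by 0.3 kcal/mol: the two values count as about the same.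

The next kind is free energy, where the treatment of the low modes and the standard state both enter as choices. The harmonic treatment yields a barrier of 25.1 kcal/mol in free energy (harmonic, 1 atm) above the separated molecules at ωB97M-V/def2-TZVP//B3LYP-D3(BJ)/def2-SVP in the gas phase. Going from electronic energy to free energy (harmonic, 1 atm) at B3LYP-D3(BJ)/def2-SVP in the gas phase raises the barrier, counted from the separated molecules, by 14.1 kcal/mol. Treating the low modes after Grimme yields a barrier of 25.8 kcal/mol in free energy (low modes after Grimme, 1 atm) above the separated molecules at ωB97M-V/def2-TZVP//B3LYP-D3(BJ)/def2-SVP in the gas phase. Going from electronic energy to free energy (low modes after Grimme, 1 atm) at B3LYP-D3(BJ)/def2-SVP in the gas phase raises the barrier, counted from the separated molecules, by 14.8 kcal/mol.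

Changing the standard state gives two further numbers for the same saddle point. The harmonic treatment now yields a barrier of 23.2 kcal/mol in free energy (harmonic, 1 M) above the separated molecules at ωB97M-V/def2-TZVP//B3LYP-D3(BJ)/def2-SVP in the gas phase. Going from electronic energy to free energy (harmonic, 1 M) at B3LYP-D3(BJ)/def2-SVP in the gas phase raises the barrier, counted from the separated molecules, by 12.2 kcal/mol. With the low modes after Grimme, the step has a barrier of 23.9 kcal/mol in free energy (low modes after Grimme, 1 M) above the separated molecules at ωB97M-V/def2-TZVP//B3LYP-D3(BJ)/def2-SVP in the gas phase. Going from electronic energy to free energy (low modes after Grimme, 1 M) at B3LYP-D3(BJ)/def2-SVP in the gas phase raises the barrier, counted from the separated molecules, by 12.9 kcal/mol.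

The path ends in the five-membered ring of `C[C@H]1C(C(F)(F)F)=NO[C@@H]1c1ccncc1`. The step has a -38.4 kcal/mol reaction energy in electronic energy between the minima at the two ends of the path at B3LYP-D3(BJ)/def2-SVP in the gas phase. The step shows a -49.0 kcal/mol reaction energy in electronic energy between the minima at the two ends of the path at ωB97M-V/def2-TZVP//B3LYP-D3(BJ)/def2-SVP in the gas phase.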